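The diene `C[C:7]1=[CH:3][CH:5]=[CH:1]C1` carries a methyl group on C7, one end of its two conjugated double bonds. The other end, C1, stands next to the ring methylene and bears only hydrogen, as do the two inner carbons, C3 and C5. In the aldehyde `CC(=O)OC[CH:9]=[O:2]`, the carbonyl carbon C9 bears the acetoxymethyl group, and O2 is the carbonyl oxygen. The reaction as drawn is `C[C:7]1=[CH:3][CH:5]=[CH:1]C1.CC(=O)OC[CH:9]=[O:2]>>CC(=O)OC[C@@H:9]1[C@@H:1]2C[C@@:7](C)([CH:3]=[CH:5]2)[O:2]1`. Two bonds form, C1-C9 and C7-O2. C9-O2 drops to a single bond, as do C3-C7 and C1-C5, while C5-C3 rises to a double bond. In the drawn product `CC(=O)OC[C@H:9]1[O:2][C@:7]2(C)[CH:3]=[CH:5][C@H:1]1C2`, a six-membered ring runs through C1, C9, O2, C7, C3 and C5, and the ring methylene bridges C1 and C7.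

The second member starts from `CO[C:7]1=[CH:3][CH:5]=[CH:1]C1` and the same aldehyde. A methoxy group stands in the place of the methyl group, and this is the one change between the two reactions. The changed group sits directly on C7, an atom of a forming bond.

The forecaster reasoned that positive charge would gather at C7 at the transition state. It argued that the oxygen lone pair of a methoxy group would stabilize that charge strongly. A methyl group was thought to do the same only weakly. The forecaster expected the methoxy member to have the clearly lower barrier. It also put a size on the expected gap.

Unless something else is named, an energy here is an electronic energy at ωB97M-V/def2-TZVP on geometries from B3LYP-D3(BJ)/def2-SVP in the gas phase and a barrier is counted from the separated molecules. Each member's transition state is the exo one; the endo paths are not compared here. Concerning the order of the two barriers, the blind forecast that the methoxy member would have the lower barrier holds: the barrier in electronic energy above the separated molecules at ωB97M-V/def2-TZVP//B3LYP-D3(BJ)/def2-SVP in the gas phase for the methoxy member, 12.5 kcal/mol, is lower than that for the methyl member, 16.5 kcal/mol. The blind forecast of 4.0 kcal/mol for the gap by which the methoxy member would lie below the other, both barriers taken in electronic energy above the separated molecules at ωB97M-V/def2-TZVP//B3LYP-D3(BJ)/def2-SVP in the gas phase, came out exactly right, which counts as a hit. On going from the methyl group to the methoxy group on C7, the calculation finds that the barrier in electronic energy above the separated molecules at ωB97M-V/def2-TZVP//B3LYP-D3(BJ)/def2-SVP in the gas phase of the methoxy member lies 4.0 kcal/mol below that of the methyl member. The barrier in electronic energy above the separated molecules at B3LYP-D3(BJ)/def2-SVP in the gas phase for the methoxy member, 7.0 kcal/mol, is lower than that for the methyl member, 12.8 kcal/mol.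

What do the two transition states look like? The bond orders are of Wiberg's kind, in the IAO basis, at B3LYP-D3(BJ)/def2-SVP. The natural place to begin is the changed atom, and with it the C7-O2 distance. In the optimised structures, C7-O2 at the transition state of the methoxy member, 2.29 Å, is longer than that bond at the transition state of the methyl member, 2.15 Å. The other forming bond, C1-C9, lies at the opposite end of the diene. The two members are about the same in the C1-C9 distance and the mean share of their change in bond order that the two forming bonds have made, all at the transition state.

Which of the two forming bonds has come further in each member? In the calculation, at the transition state of the methyl member, C7-O2 is less advanced than C1-C9, and at the transition state of the methoxy member, C7-O2 is less advanced than C1-C9. As for how evenly the two forming bonds change, the synchronicity at the transition state of the methoxy member, 0.57, is smaller than that at the transition state of the methyl member, 0.73.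

There remains the end of the path, where the two bicyclic products stand. For these products, the reaction energy in electronic energy between the separate, relaxed molecules of the two sides at ωB97M-V/def2-TZVP//B3LYP-D3(BJ)/def2-SVP in the gas phase for the methyl member, -15.3 kcal/mol, and that for the methoxy member, -16.2 kcal/mol, are about the same.

And how does the C7-O2 distance at the transition state stand beside the barrier?

In this pair the lower barrier in electronic energy above the separated molecules at ωB97M-V/def2-TZVP//B3LYP-D3(BJ)/def2-SVP in the gas phase goes with the longer C7-O2 distance at the transition state.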